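What happens in this step, and how does its barrier come out in two kinds of calculation?

Take the reaction as drawn, `C/[CH:4]=[CH:1]/[CH:8]=[CH:2]/C#N.C[CH:5]=[O:7]>>C[C@@H:4]1[CH:1]=[CH:8][C@H:2](C#N)[O:7][C@@H:5]1C`, and look at what sits on the reacting atoms. The molecule `C/[CH:4]=[CH:1]/[CH:8]=[CH:2]/C#N` is an open chain with two carbon-carbon double bonds, C4-C1 and C8-C2, linked through the single bond C1-C8. C4, at one end of this diene, carries a methyl group and one hydrogen. C2, at the other end, carries a cyano group and one hydrogen. C1 and C8, between them, carry one hydrogen each and no other group. The partner `C[CH:5]=[O:7]` is acetaldehyde: its carbonyl carbon C5 carries a methyl group and one hydrogen, and its oxygen O7 carries no further atom.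

As drawn, from left to right, this step is a hetero-Diels-Alder reaction of a diene with a heterodienophile.

The two ends of the diene meet the two ends of the carbonyl group. Two bonds form: C4-C5 forms between the methyl-bearing end of the diene and the carbonyl carbon, and C2-O7 forms between the cyano-bearing end and the oxygen. C4-C1 drops to a single bond, C8-C2 drops to a single bond, and C5-O7 drops to a single bond. C1-C8 rises to a double bond. At the saddle point the reacting atoms C4, C1, C8, C2, O7 and C5 form a ring of six atoms, and the transition state is endo.

The product holds a new six-membered ring of five carbons and one oxygen, and C1-C8 is its one double bond. C2 now bears the cyano group next to the ring oxygen, C4 and C5 each bear a methyl group, and all three are drawn as stereocentres.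

Counted from the separated molecules: electronic energies, gas phase, geometries from B3LYP-D3(BJ)/def2-SVP throughout.

Between M06-2X/def2-TZVP and ωB97M-V/def2-TZVP this step's barrier moves by -0.1 kcal/mol: from 30.3 kcal/mol to 30.2 kcal/mol.

For that change the class's median is -0.2 kcal/mol over 638 steps computed alike; eight of ten lie between -1.2 kcal/mol and +0.8 kcal/mol; this step lies inside that span.

Between M06-2X/def2-TZVP and ωB97M-V/def2-TZVP the class's median move is small, -0.2 kcal/mol: on a next step of this class computed alike it is the allowance that counts: 1.0 kcal/mol around the barrier at M06-2X/def2-TZVP with the median added, as in eight of ten or more of these steps.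

For this step too the sum came within the allowance: 30.1 kcal/mol, 0.1 kcal/mol from its barrier at ωB97M-V/def2-TZVP.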